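`COC(=O)Oc1cc[c:4]([N:5]=[N+:1]=[N-:8])[n:7]c1`

An azide group sits on C4 of a pyridine ring, and the ring nitrogen N7 is bonded directly to C4. The azide chain runs from C4 through N5 and N1 to N8, its free end. A methyl carbonate group stands on a ring carbon separated from N7 by one further ring carbon. As drawn, the step reads `COC(=O)Oc1cc[c:4]([N:5]=[N+:1]=[N-:8])[n:7]c1>>COC(=O)Oc1cc[c:4]2[n:5][n:1][n:8][n:7]2c1`. As drawn, from left to right, this step is an azide-tetrazole ring closure. The new bond is N7-N8. The product carries a five-membered ring fused to the six-membered ring.

From the structures, the forecaster pictured the lone pair on N7 attacking N8 in a bending azide unit. It expected the barrier to be mainly the cost of bending that unit before the new bond takes shape. The forecaster reasoned that the carbonate oxygen should donate nothing to N7 and should weakly draw electron density from it. That pull was thought to raise the barrier slightly and to disfavour the ring form slightly. The forecaster judged the effect of so remote a substituent to be small. For the energy balance, the forecaster weighed the new sigma bond and the stabilisation of the fused bicycle against the lost stabilisation of the azide and the perturbed pyridine ring. It expected these terms to nearly cancel and the tetrazole form to lie slightly below the azide.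

Energies are given in electronic energy at ωB97M-V/def2-TZVP//B3LYP-D3(BJ)/def2-SVP in the gas phase, unless something else is named, and a barrier is counted from the reactant at its lowest located minimum. The calculation places the saddle point at a barrier of 20.6 kcal/mol in electronic energy above the reactant at its lowest located minimum at ωB97M-V/def2-TZVP//B3LYP-D3(BJ)/def2-SVP in the gas phase. The blind forecast of 23.0 kcal/mol for the barrier in electronic energy above the reactant at its lowest located minimum at ωB97M-V/def2-TZVP//B3LYP-D3(BJ)/def2-SVP in the gas phase lies 2.4 kcal/mol over the calculated value.

Zero-point energy is the vibrational energy that a molecule keeps even in its lowest vibrational level, and bare electronic energy leaves it out. Including it gives a barrier of 20.0 kcal/mol in electronic energy with zero-point energy above the reactant at its lowest located minimum at ωB97M-V/def2-TZVP//B3LYP-D3(BJ)/def2-SVP in the gas phase. The next kind of energy is enthalpy, with a barrier of 19.4 kcal/mol in enthalpy above the reactant at its lowest located minimum at ωB97M-V/def2-TZVP//B3LYP-D3(BJ)/def2-SVP in the gas phase. Going from electronic energy to enthalpy at B3LYP-D3(BJ)/def2-SVP in the gas phase lowers the barrier, counted from the reactant at its lowest located minimum, by 1.1 kcal/mol. Free energy comes next, with a barrier of 21.0 kcal/mol in free energy (harmonic, 1 atm) above the reactant at its lowest located minimum at ωB97M-V/def2-TZVP//B3LYP-D3(BJ)/def2-SVP in the gas phase. Going from electronic energy to free energy (harmonic, 1 atm) at B3LYP-D3(BJ)/def2-SVP in the gas phase moves the barrier, counted from the reactant at its lowest located minimum, by 0.4 kcal/mol, which counts as about the same. The treatment of the low modes after Grimme leads to a barrier of 20.7 kcal/mol in free energy (low modes after Grimme, 1 atm) above the reactant at its lowest located minimum at ωB97M-V/def2-TZVP//B3LYP-D3(BJ)/def2-SVP in the gas phase. The change of standard state brings a barrier of 21.0 kcal/mol in free energy (harmonic, 1 M) above the reactant at its lowest located minimum at ωB97M-V/def2-TZVP//B3LYP-D3(BJ)/def2-SVP in the gas phase for the harmonic treatment. For the Grimme treatment it brings a barrier of 20.7 kcal/mol in free energy (low modes after Grimme, 1 M) above the reactant at its lowest located minimum at ωB97M-V/def2-TZVP//B3LYP-D3(BJ)/def2-SVP in the gas phase.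

The count can also start from the end of the path itself, which yields a barrier of 20.6 kcal/mol in electronic energy above the minimum at the reactant end of the path at ωB97M-V/def2-TZVP//B3LYP-D3(BJ)/def2-SVP in the gas phase.

The ring closure ends with a -3.3 kcal/mol reaction energy in electronic energy between the minima at the two ends of the path at ωB97M-V/def2-TZVP//B3LYP-D3(BJ)/def2-SVP in the gas phase. The separate molecules show a -3.3 kcal/mol reaction energy in electronic energy between the separate, relaxed molecules of the two sides at ωB97M-V/def2-TZVP//B3LYP-D3(BJ)/def2-SVP in the gas phase. The geometry method records a 2.9 kcal/mol reaction energy in electronic energy between the minima at the two ends of the path at B3LYP-D3(BJ)/def2-SVP in the gas phase. As for the balance of the step, the blind forecast of -3.0 kcal/mol for the reaction energy in electronic energy between the separate, relaxed molecules of the two sides at ωB97M-V/def2-TZVP//B3LYP-D3(BJ)/def2-SVP in the gas phase lies 0.3 kcal/mol over the calculated value and counts as a hit.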